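In `O=[C:3]=[CH:1]Br.FC(F)(F)[CH:7]=[O:5]>>O=[C:3]1[C@@H:1](Br)[C@H:7](C(F)(F)F)[O:5]1`, two bonds have to be made, C1-C7 and C3-O5; C1-C3 drops to a single bond, C7-O5 drops to a single bond, and no pair of bonded atoms comes apart. The step drawn here, read from left to right, is a [2+2] cycloaddition of a ketene with a carbonyl compound to a beta-lactone. The left side holds two molecules. The ketene `O=[C:3]=[CH:1]Br` is bromoketene: C3 is doubly bonded to a terminal oxygen and to C1, and C1 bears one hydrogen and one bromine atom. The carbonyl compound `[O:5]=[CH:7]C(F)(F)F` is trifluoroacetaldehyde, in which C7 bears one hydrogen and a trifluoromethyl group and is doubly bonded to O5. The right side holds one molecule, `O=[C:3]1[O:5][C@@H:7](C(F)(F)F)[C@@H:1]1Br`, with a single ring of four atoms. In it, C3 is a carbonyl carbon whose two ring neighbours are C1 and O5. C1 bears the bromine atom and its hydrogen, and C7 bears the trifluoromethyl group and its hydrogen. O5 is the ring oxygen and carries no further group. C1 and C7 each bear four different groups, and the drawn product specifies the configuration at both. Electronic energies in the gas phase are used throughout; a reaction energy is the difference between the separate, relaxed molecules of the two sides; only the level of the energy changes: the geometries are those of B3LYP-D3(BJ)/def2-SVP. For this step the calculation gives a reaction energy of -36.0 kcal/mol at B3LYP/def2-SVP and of -40.7 kcal/mol at B3LYP-D3(BJ)/def2-SVP: the reaction energy shifts by -4.7 kcal/mol. In this class, with 383 steps counted, the shift has a median of -5.6 kcal/mol, eight of ten from -7.2 kcal/mol to -4.3 kcal/mol; among those counted, this step lies inside that span. Given a further step of the class, the estimate of the reaction energy at B3LYP-D3(BJ)/def2-SVP is the value at B3LYP/def2-SVP less 5.6 kcal/mol; the margin is 1.6 kcal/mol, that span's farthest reach from its median; such a margin covers the move from one level to the other and says nothing of the error left at the second. Worked on this step, -36.0 kcal/mol less 5.6 kcal/mol makes -41.6 kcal/mol; at B3LYP-D3(BJ)/def2-SVP the calculation gives -40.7 kcal/mol, 0.9 kcal/mol away, inside the margin.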